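`Fc1ccccc1[C@@H:7]([CH3:2])[O:1][CH:4]=[O:5]>>Fc1ccccc1[CH:7]=[CH2:2].[O:1]=[CH:4][OH:5]`

`NC(=O)[C@@H:7]([CH3:2])[O:1][CH:4]=[O:5]>>NC(=O)[CH:7]=[CH2:2].[O:1]=[CH:4][OH:5]`

As drawn, from left to right, either reaction is an ester pyrolysis (syn elimination of an acid from a carboxylic or carbonic ester).

Common to the 2-fluorophenyl member and the carbamoyl member is the reacting framework, a formate ester of a secondary alcohol. In each, C7 carries a hydrogen, the methyl carbon C2 and the ester oxygen O1; O1 is joined to the formyl carbon C4, which bears the carbonyl oxygen O5. H2 is one of the three hydrogens on C2. Two drawn bonds break, H2-C2 and C7-O1, and one forms, H2-O5, as H2 passes from C2 to O5. Within the framework, C2-C7 rises to a double bond, O1-C4 rises to a double bond, and C4-O5 drops to a single bond. The group changed from one member to the other sits on C7, an atom that gives up its bond to O1. In the 2-fluorophenyl member it is a benzene ring joined to C7 through one ring carbon, with fluorine on the neighbouring ring carbon. In the carbamoyl member it is a carbonyl carbon joined to C7, bearing a doubly bonded oxygen and an amino group. The products are formic acid, with O1 doubly bonded to C4 and the former H2 on O5, and an alkene with its double bond between C2 and C7 and the changed group on C7.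

The barriers are told in electronic energy, in the gas phase; which barrier is the lower is said only for gaps over 1.0 kcal/mol; the energies at both levels rest on the geometries optimised at B3LYP-D3(BJ)/def2-SVP; for either member a barrier is the height above the reactant at its lowest located minimum. The 2-fluorophenyl member comes to a barrier of 43.5 kcal/mol at B3LYP-D3(BJ)/def2-SVP, the carbamoyl member to one of 48.2 kcal/mol: the 2-fluorophenyl member has the lower one, by 4.7 kcal/mol. The barriers at ωB97M-V/def2-TZVP are 49.6 kcal/mol for the 2-fluorophenyl member and 53.2 kcal/mol for the carbamoyl member, a gap of 3.6 kcal/mol with the 2-fluorophenyl member as the lower. With the change of level the 2-fluorophenyl member's barrier moves by +6.1 kcal/mol and the carbamoyl member's by +5.0 kcal/mol; with its sign, as the carbamoyl member's barrier less the 2-fluorophenyl member's, the gap reads +4.7 kcal/mol and then +3.6 kcal/mol: a move of 1.1 kcal/mol. Over 154 counted pairs, made of 164 reactions of this class, barriers move by 4.7 kcal/mol in the median, gaps by 0.6 kcal/mol, each taken without its sign; in eight of ten pairs the gap moves by 1.1 kcal/mol at most; counted over the 102 pairs whose gap is called at B3LYP-D3(BJ)/def2-SVP: the same order at ωB97M-V/def2-TZVP in 92, the other order in none, too close to call in 10; this pair is one of those counted. For a further pair of this class, the gap at ωB97M-V/def2-TZVP is usually found within 1.1 kcal/mol of the gap at B3LYP-D3(BJ)/def2-SVP; a barrier by itself moves by 4.7 kcal/mol in the median, at least twice as far as a gap (0.6 kcal/mol); how true either level is lies outside these numbers. This pair's gap moves by 1.1 kcal/mol, within the 1.1 kcal/mol that eight of ten keep; the order of the two holds, with the 2-fluorophenyl member the lower at B3LYP-D3(BJ)/def2-SVP as at ωB97M-V/def2-TZVP.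

How often such an estimate holds was counted on some computed cases of the class; for further cases it may hold less often.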